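Carbonyl, azide and methylene groups meet at one carbon in the reaction as drawn, `O=[C:9]([N:5]=[N+:4]=[N-:2])[CH2:6]CC(F)(F)F>>[N:2]#[N:4].O=[C:9]=[N:5][CH2:6]CC(F)(F)F`. As drawn, from left to right, this step is a Curtius rearrangement. The reactant is an open-chain acyl azide with no ring. Its carbonyl carbon C9 has three neighbours: the carbonyl oxygen, the azide nitrogen N5 and the methylene carbon C6. The azide group runs from N5 through N4 to N2, with double bonds N5-N4 and N4-N2, a positive formal charge on N4 and a negative formal charge on N2. C6 carries two hydrogens and is joined to a further methylene group, which carries the trifluoromethyl group. Two methylene groups therefore stand between C9 and the trifluoromethyl group, and one stands between C6 and that group. The reacting atoms are C9, C6, N5, N4 and N2. Five bonds change in the step as drawn. C6-C9 breaks and C6-N5 forms, so C6 passes from a carbon neighbour to a nitrogen neighbour. N5-N4 breaks, which parts the N4-N2 pair from the rest of the molecule. C9-N5 rises to a double bond, and N4-N2 rises to a triple bond. The carbonyl oxygen stays on C9, and the chain beyond C6 is the same on both sides. Both products are drawn uncharged. They are dinitrogen, `N#N`, and the isocyanate `O=[C:9]=[N:5][CH2:6]CC(F)(F)F`, in which C9 bears two double bonds, to oxygen and to N5, and N5 bears C6. Barriers from the reactant at its lowest located minimum, in electronic energy, in the gas phase, on geometries optimised at B3LYP-D3(BJ)/def2-SVP. From B3LYP-D3(BJ)/def2-SVP to B3LYP-D3(BJ)/def2-TZVP this step's barrier goes from 37.0 kcal/mol to 31.1 kcal/mol: by -5.9 kcal/mol. Over 203 steps of the class, computed alike, that change has a median of -5.7 kcal/mol; its middle eight tenths run from -6.8 kcal/mol to -5.2 kcal/mol: this step lies inside that span. What to allow for on a next step of this class computed alike: 1.1 kcal/mol around the barrier at B3LYP-D3(BJ)/def2-SVP with the class's median added, as in eight of ten or more of these steps. On this step itself 37.0 kcal/mol with the median added gives 31.3 kcal/mol, 0.2 kcal/mol from the 31.1 kcal/mol at B3LYP-D3(BJ)/def2-TZVP: within that allowance.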